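`C[Si](C)(C)O[C:4](C)(C)[C:7](=O)[N:5]=[N+:8]=[N-:9]>>C[Si](C)(C)O[C:4](C)(C)[N:5]=[C:7]=O.[N:8]#[N:9]`

`CC(C)(C)OC(=O)[C:4](C)(C)[C:7](=O)[N:5]=[N+:8]=[N-:9]>>CC(C)(C)OC(=O)[C:4](C)(C)[N:5]=[C:7]=O.[N:8]#[N:9]`

The two reactions shown share their class: either one, taken from left to right as drawn, is a Curtius rearrangement.

The trimethylsiloxy member and the tert-butoxycarbonyl member share one reacting core: C4 carries two methyl groups and is bonded to the carbonyl carbon C7, and C7 bears the azide chain of N5, N8 and N9. The left-hand side of each reaction is a single molecule, an acyl azide. The right-hand side consists of two molecules, an isocyanate and dinitrogen. The same bonds differ between the two sides in both reactions. The right-hand side has a new bond, C4-N5, which forms between the carbon that bears the methyl groups and the nitrogen that was bonded to C7. C4-C7 breaks, and N5-N8 breaks, which leaves N8 and N9 as a separate molecule joined by a triple bond. C7-N5 rises to a double bond in the isocyanate. The one group that is changed stands on C4. In the trimethylsiloxy member it is a trimethylsiloxy group, bound to C4 through its oxygen atom. In the tert-butoxycarbonyl member it is a tert-butoxycarbonyl group, bound to C4 through its carbonyl carbon. On both sides of each reaction the group therefore sits directly on an atom whose bonds change. It stands next to C7 on the left-hand side and next to N5 on the right-hand side.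

Lower means more negative or less positive, and a lower member is named only where the two differ by more than 1.0 kcal/mol; in the solvent model no structure is relaxed again: reactants and products stand as optimised in the gas phase; both reaction energies are defined alike: the difference between the separate, relaxed molecules of the two sides, with the left-hand side subtracted; the level B3LYP-D3(BJ)/def2-SVP and electronic energy are common to the four reaction energies. The trimethylsiloxy member has a reaction energy of -48.6 kcal/mol in the gas phase, the tert-butoxycarbonyl member one of -45.2 kcal/mol: a difference of 3.4 kcal/mol, and the trimethylsiloxy member lies lower. Taken in a conductor-like polarizable continuum model of acetonitrile, the reaction energy is -48.5 kcal/mol in the trimethylsiloxy member's case and -45.1 kcal/mol in the tert-butoxycarbonyl member's; the two differ by 3.4 kcal/mol, with the trimethylsiloxy member the lower. Run the tert-butoxycarbonyl member's reaction forwards and the trimethylsiloxy member's backwards, on paper: the energy of that exchange is the tert-butoxycarbonyl member's reaction energy less the trimethylsiloxy member's. The step from the gas phase to the conductor-like model of acetonitrile changes the reaction energy of the trimethylsiloxy member by +0.1 kcal/mol and that of the tert-butoxycarbonyl member by +0.1 kcal/mol; the difference is +3.4 kcal/mol both times: unchanged to the tenth. The count for this class covers 297 pairs built from 203 reactions: 0.4 kcal/mol is the median size of a difference's change, 0.6 kcal/mol that of a reaction energy's shift; in eight pairs out of ten the change is 0.9 kcal/mol or less; a lower member is named in the gas phase in 148 pairs; in the conductor-like model of acetonitrile that member stays lower in 124, gives way in none, and the call is too close in 24; that count includes this pair. In the case of one more pair from this class, estimate the difference in the conductor-like model of acetonitrile by the one in the gas phase; eight times out of ten the two lie within 0.9 kcal/mol; the ranking is kept in 124 of 148 ranked pairs; the 0.4 kcal/mol of a difference compares with 0.6 kcal/mol for a reaction energy on its own: larger, though not double; the 0.9 kcal/mol reflects how the differences scatter, not how accurate the continuum model is. The rule holds exactly here: the difference is the same to the tenth at both settings; and the trimethylsiloxy member keeps the lower reaction energy from the gas phase to the conductor-like model of acetonitrile.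

How often such an estimate holds was counted on some computed cases of the class; for further cases it may hold less often.

On the same geometries the more reliable ωB97M-V/def2-TZVP gives gas-phase reaction energies of -58.6 kcal/mol for the trimethylsiloxy member and -55.1 kcal/mol for the tert-butoxycarbonyl member.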